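`CC(=O)N[c:6]1o[cH:5][cH:2][cH:8]1.C[N:7]=[O:1]>>CC(=O)N[C@:6]12O[C@H:5]([CH:2]=[CH:8]1)[N:7](C)[O:1]2`

`CC[c:6]1o[cH:5][cH:2][cH:8]1.C[N:7]=[O:1]>>CC[C@:6]12O[C@H:5]([CH:2]=[CH:8]1)[N:7](C)[O:1]2`

The two reactions drawn here belong to one class: read from left to right, each is a hetero-Diels-Alder reaction of a diene with a heterodienophile.

The acetamido member and the ethyl member share one partner, nitrosomethane: a methyl group on N7, with N7 double-bonded to O1. The other partner in each is a substituted furan, the diene here. Its five-membered ring holds one oxygen and the carbons C6, C8, C2 and C5, and that ring oxygen is joined to both C5 and C6. In both reactions two bonds form, C5-N7 and C6-O1, and no bond breaks outright. C5-C2 drops to a single bond, C8-C6 drops to a single bond, N7-O1 drops to a single bond, and C2-C8 rises to a double bond. The one group that changes sits on C6, a carbon that gains a bond in the reaction. The acetamido member carries an acetamido group there, attached through its nitrogen. The ethyl member carries an ethyl group, attached through its methylene carbon. C5 carries a hydrogen in both. Each product is a bridged bicycle: C6, O1, N7, C5, C2 and C8 make a ring of six atoms, and the old ring oxygen spans C5 and C6. The methyl group stays on N7, and the changed group stays on C6.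

Which barrier is the lower is said only for gaps over 1.0 kcal/mol; either member's barrier starts from the separated molecules; the level B3LYP-D3(BJ)/def2-SVP and the gas phase apply to every barrier here; the geometries come from B3LYP-D3(BJ)/def2-SVP for both kinds of energy, the harmonic frequencies from the same level; for the free energies every molecule counts as an ideal gas at 1 atm and 298.15 K; the free energy, unlike the electronic energy, counts that two separate molecules give up free motion to reach one saddle point.

In electronic energy one finds a barrier of 7.5 kcal/mol for the acetamido member and of 11.1 kcal/mol for the ethyl member: the two lie 3.6 kcal/mol apart, and the acetamido member has the lower barrier.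

In free energy, the acetamido member has a barrier of 23.6 kcal/mol and the ethyl member one of 26.7 kcal/mol: the two lie 3.1 kcal/mol apart, and the acetamido member has the lower barrier.

The change from electronic energy to free energy moves the acetamido member's barrier by +16.1 kcal/mol and the ethyl member's by +15.6 kcal/mol; the ethyl member's barrier less the acetamido member's makes a gap of +3.6 kcal/mol before the change and of +3.1 kcal/mol after, a move of 0.5 kcal/mol.

Among 509 counted pairs that 516 reactions of the class form, a gap moves by 0.4 kcal/mol in the median where a barrier moves by 15.2 kcal/mol (sizes alone), and by 0.7 kcal/mol or less in eight pairs of ten; where the gap is called in electronic energy, in 357 pairs, the order holds in free energy in 325, turns in none and is too close to call in 32; the count takes in this pair too.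

When a further pair of the class is taken up, take the gap in electronic energy as the estimate of the gap in free energy, usually to within 0.7 kcal/mol; against a gap's 0.4 kcal/mol, a barrier's own median move is 15.2 kcal/mol: twice as much or more; what is counted is what the change of the kind of energy does to a pair's gap, not the error of the harmonic treatment.

The gap of this pair moves by 0.5 kcal/mol, which lies within the 0.7 kcal/mol that covers eight cases of ten; the acetamido member has the lower barrier in electronic energy and in free energy alike: the order holds.

How often such an estimate holds was counted on some computed cases of the class; for further cases it may hold less often.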